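Start with the alkyne `C[C:6]#[C:2]CO`. C2 carries a hydroxymethyl group and C6 carries a methyl group, and these two carbons are joined by the triple bond. Facing it stands a chain of three atoms, drawn here for the ethyl member as `CC/[CH:5]=[N+:8](/C)[CH2-:7]`. C5 is doubly bonded to N8, N8 bears a positive charge and a methyl group, and N8 is also joined to C7, a methylene end with a negative charge. Besides its hydrogen, C5 bears the group that varies through the series.

Which bonds have to change? The whole event is drawn as `CC/[CH:5]=[N+:8](/C)[CH2-:7].C[C:6]#[C:2]CO>>CC[C@@H:5]1[N:8](C)[CH2:7][C:6](C)=[C:2]1CO`. Two bonds form, C5-C2 and C7-C6. The ends of the three-atom chain thus close onto the two alkyne carbons, and the product is a five-membered ring of C5, N8, C7, C6 and C2. The triple bond of the alkyne ends up as the ring double bond between C2 and C6. C5 and N8 are joined by a single bond in the product, and the formal charges on N8 and C7 are gone. All four members share this drawing.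

What differs between the members, and where does it sit? Only the group on C5 differs, and C5 is itself a reacting atom, the one that meets C2 next to the hydroxymethyl group. The members fall into two pairs. The ethyl member, shown above, and the methyl member `[CH2-:7]/[N+:8](C)=[CH:5]\C` have a saturated carbon on C5. The vinyl member `C=C/[CH:5]=[N+:8](\[CH2-:7])C` and the acetyl member `[CH2-:7]/[N+:8](C)=[CH:5]\[C:1](C)=O` have a double bond one atom away from C5. In the vinyl member it is a carbon-carbon double bond. In the acetyl member it is the carbonyl group of C1, so that C5 is bonded directly to a carbonyl carbon.

What order of barriers do the structures suggest? The forecaster reasoned that the alkyne was unactivated, with only a methyl and a hydroxymethyl group on it. It concluded that the barrier would depend mainly on how reactive the ylide was. An ylide with its charge confined to the three-atom unit was expected to react most readily, and methyl was expected to disturb that unit least and sit lowest. Ethyl should behave almost like methyl electronically, but its extra size beside the forming C5-C2 bond should put it slightly above. Vinyl was expected to come next, as it would spread the charge over an extra double bond and should stabilise the starting ylide. Acetyl was expected to do the same thing more strongly, and the forecaster judged that it would need the most energy of all.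

How high are the barriers, then? Unless the sentence names something else, read every energy as electronic energy at ωB97M-V/def2-TZVP on geometries from B3LYP-D3(BJ)/def2-SVP in the gas phase and every barrier as measured from the separated molecules. The blind forecast that the barriers would rise in the order the methyl member, the ethyl member, the vinyl member and the acetyl member holds as far as the calculation tells them apart: in rising order of the barrier in electronic energy above the separated molecules at ωB97M-V/def2-TZVP//B3LYP-D3(BJ)/def2-SVP in the gas phase: the vinyl member, 1.4 kcal/mol, and the methyl member, 1.9 kcal/mol, and the ethyl member, 2.2 kcal/mol, about the same; the acetyl member, 6.9 kcal/mol. Across the four members the calculation spans a range of 5.5 kcal/mol between the lowest and the highest value of the barrier in electronic energy above the separated molecules at ωB97M-V/def2-TZVP//B3LYP-D3(BJ)/def2-SVP in the gas phase in the series.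

Which other quantity moves from member to member along with the barrier? Take the energy of the whole reaction first. In rising order of the reaction energy in electronic energy between the separate, relaxed molecules of the two sides at ωB97M-V/def2-TZVP//B3LYP-D3(BJ)/def2-SVP in the gas phase: the methyl member, -85.1 kcal/mol, and the ethyl member, -84.5 kcal/mol, about the same; the vinyl member, -82.4 kcal/mol; the acetyl member, -74.0 kcal/mol.

Now for the transition state itself. The bond orders are of Wiberg's kind, in the IAO basis, at B3LYP-D3(BJ)/def2-SVP. The transition state is early in all four members.

How far have the new bonds come there, taken as a pair? The two forming bonds have made 19% of their change in bond order on average at the transition state of the ethyl member, and the two forming bonds have made 21% of their change in bond order on average at the transition state of the methyl member. In the other pair of members, the two forming bonds have made 21% of their change in bond order on average at the transition state of the vinyl member, and the two forming bonds have made 24% of their change in bond order on average at the transition state of the acetyl member.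

How evenly do the two new bonds share that progress? In rising order of the synchronicity at the transition state: the acetyl member, 0.78, and the vinyl member, 0.79, about the same; the ethyl member, 0.95, and the methyl member, 0.95, about the same.

What does this look like bond by bond? In the pair with a saturated carbon on C5, C7-C6 and C5-C2 are about equally far along at the transition state of the ethyl member, and C7-C6 and C5-C2 are about equally far along at the transition state of the methyl member. For the vinyl member the calculation has two separate figures: C5-C2 has made 16% of its change in bond order at the transition state of the vinyl member, and C7-C6 has made 25% of its change in bond order. The acetyl member has its own pair of figures: C5-C2 has made 19% of its change in bond order at the transition state of the acetyl member, and C7-C6 has made 29% of its change in bond order.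

What remains is the geometry at the bond that touches the varied carbon. The optimised structures of the first pair have a C5-C2 distance of 2.51 Å at the transition state of the ethyl member and a C5-C2 distance of 2.49 Å at the transition state of the methyl member. Those of the second pair have a C5-C2 distance of 2.60 Å at the transition state of the vinyl member and a C5-C2 distance of 2.54 Å at the transition state of the acetyl member.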